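`N#C[C:10]1=[C:6](C#N)[C@@H:1]2[CH2:2][CH2:8][C@H:9]1[CH:3]=[C:7]2OC(F)(F)F`

A cyano group sits on each of C6 and C10, and a trifluoromethoxy group is bound through its oxygen to C7, in the step `N#C[C:10]1=[C:6](C#N)[C@@H:1]2[CH2:2][CH2:8][C@H:9]1[CH:3]=[C:7]2OC(F)(F)F>>N#C[c:10]1[c:6](C#N)[cH:1][c:7](OC(F)(F)F)[cH:3][cH:9]1.[CH2:2]=[CH2:8]`. As drawn, from left to right, this step is a retro-Diels-Alder loss of an alkene from a bicyclooctadiene to an arene. The reactant is a bicyclic diene with eight ring carbons, and C1 and C9 are its bridgeheads, each bearing one hydrogen. Three bridges run between these two atoms: C6 and C10, joined by a double bond; C7 and C3, joined by a double bond, with one hydrogen on C3; and the two methylene carbons C2 and C8, joined by a single bond. C6, C7 and C2 are bonded to C1, while C10, C3 and C8 are bonded to C9. Two bonds break, C1-C2 and C9-C8, and each of them joins a bridgehead to a methylene carbon. The two methylene carbons leave as ethene, in which C8-C2 rises to a double bond. The other six carbons make up the arene. In that ring, C1-C6, C1-C7, C10-C9 and C9-C3, all single bonds in the reactant, gain double-bond character, and C6-C10 and C3-C7, both double bonds in the reactant, are drawn as arene bonds. C1 and C9 end as arene carbons, each with two ring neighbours and one hydrogen. Every barrier here is an electronic energy at B3LYP-D3(BJ)/def2-SVP; a solvent model enters by single points alone, on the geometries optimised in the gas phase; every barrier is taken from the reactant at its lowest located minimum. From the gas phase to a conductor-like polarizable continuum model of toluene this step's barrier goes from 30.6 kcal/mol to 30.3 kcal/mol, and the shift is -0.3 kcal/mol. Across the 158 steps counted in this class, a median shift of -0.4 kcal/mol is found, and a span of -0.6 kcal/mol to -0.1 kcal/mol for eight of ten; this step is one of the counted; it lies within that span. When a further step of the class is taken up, its barrier in the gas phase less 0.4 kcal/mol stands for the one in the conductor-like model of toluene; the margin on that is 0.3 kcal/mol (so far does the span reach from its median); the margin speaks of the shift alone and leaves open whether the continuum model is right; at 0.3 kcal/mol the margin is over half of the median's 0.4 kcal/mol: the rule says which way the barrier shifts rather than how far. Worked through for this step, 30.6 kcal/mol less 0.4 kcal/mol equals 30.2 kcal/mol, while the conductor-like model of toluene gives 30.3 kcal/mol, and that leaves 0.1 kcal/mol, inside the margin; with nothing taken off the gap would be 0.3 kcal/mol.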